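`CCC[C:2]1=[C:1](Cl)[C@@H:7]2CC[C@H:3]1[C:4]2=[O:8]`

The two substituents of the reactant, a chlorine on C1 and a propyl chain on C2, stand on the alkene carbons next to the bridgeheads C7 and C3 respectively, in `CCC[C:2]1=[C:1](Cl)[C@@H:7]2CC[C@H:3]1[C:4]2=[O:8]>>CCC[C:2]1=[CH:3]CC[CH:7]=[C:1]1Cl.[C-:4]#[O+:8]`. The step drawn here, read from left to right, is a cheletropic loss of carbon monoxide from a cyclic ketone to a diene. The reactant `CCC[C:2]1=[C:1](Cl)[C@@H:7]2CC[C@H:3]1[C:4]2=[O:8]` is a bridged bicyclic ketone with seven ring carbons. C3 and C7 are its bridgeheads, and each bears one hydrogen. Three bridges join them: C4 alone, which carries the carbonyl oxygen O8; the pair C1 and C2, linked by a double bond; and a pair of unsubstituted methylene carbons, which stands outside the list of bonds that change. C1, C2, C3, C7 and the two methylene carbons make up a six-membered ring, and C4 spans that ring from C3 to C7. C4 bears no hydrogen and no substituent: its only partners are O8, C3 and C7. Two bonds break, C7-C4 and C3-C4, and these are the two links that tie the carbonyl carbon to the ring. C4 and O8 leave as carbon monoxide, `[C-:4]#[O+:8]`, where C4-O8 is drawn as a triple bond, with a formal negative charge on C4 and a formal positive charge on O8. In the ring, C7-C1 rises to a double bond, C2-C3 rises to a double bond, and C1-C2 drops to a single bond. The ring carbons remain as the diene `CCC[C:2]1=[CH:3]CC[CH:7]=[C:1]1Cl`, a six-membered ring with no bridge, in which C3 and C7 are alkene carbons bearing one hydrogen each. Geometries from B3LYP-D3(BJ)/def2-SVP; on them electronic energies in the gas phase, barriers from the reactant at its lowest located minimum. 36.6 kcal/mol at M06-2X/def2-TZVP, 39.1 kcal/mol at ωB97M-V/def2-TZVP: this step's barrier moves by +2.5 kcal/mol between the two. Over 378 steps of the class, computed alike, that change has a median of +2.4 kcal/mol; its middle eight tenths run from +2.0 kcal/mol to +2.7 kcal/mol: this step lies inside that span. The barrier at M06-2X/def2-TZVP with the class's median added came within 0.4 kcal/mol of the barrier at ωB97M-V/def2-TZVP in eight of ten or more of these steps: allow for as much on a next step of the class. Held against this step: the sum, 39.0 kcal/mol, lies 0.1 kcal/mol from the barrier at ωB97M-V/def2-TZVP, 39.1 kcal/mol: inside the allowance.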